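In the reaction `Cl[C:4]#[N+:1][N-:8]c1ccccc1.C[C:9]#[C:5]C=O>>C[c:9]1[c:4](Cl)[n:1][n:8](-c2ccccc2)[c:5]1C=O`, a chlorine atom sits on C4 and a phenyl ring on N8 of the three-atom chain C4, N1, N8, while a methyl group sits on C9 and a formyl group on C5 of the alkyne. As drawn, from left to right, this step is a 1,3-dipolar cycloaddition of a nitrile imine to an alkyne. The nitrile imine `Cl[C:4]#[N+:1][N-:8]c1ccccc1` carries formal charges on two neighbouring nitrogens: N1 is drawn positive and N8 negative. C4 is joined to N1 by a triple bond and holds chlorine as its one other substituent. N8 is joined by a single bond to one carbon of the phenyl ring. The alkyne `C[C:9]#[C:5]C=O` is a chain of four carbons: the methyl carbon, C9, C5 and the carbonyl carbon of the formyl group. Its triple bond, C9-C5, thus has a methyl group at one end and a formyl group at the other, and neither of its carbons bears hydrogen. Two bonds form, and each joins an end of the three-atom chain to an alkyne carbon: C4-C9 links the chlorine-bearing carbon to the methyl-bearing carbon, and N8-C5 links the phenyl-bearing nitrogen to the formyl-bearing carbon. Every atom of both partners is kept. The product `C[c:9]1[c:4](Cl)[n:1][n:8](-c2ccccc2)[c:5]1C=O` is a pyrazole whose new five-membered ring holds C4, C9, C5, N8 and N1. C4-N1 and C9-C5, triple bonds in the reactants, are now ring bonds, the formal charges on N1 and N8 are gone, and N1 bears no substituent. Gas phase, electronic energies, barriers from the complex of the two partners; the geometries come from B3LYP-D3(BJ)/def2-SVP. Counted from the separated molecules this step's barrier at B3LYP-D3(BJ)/def2-SVP is negative, -2.9 kcal/mol: the two first bind to a complex 7.1 kcal/mol below them, and the saddle point still lies below where they started; so the barriers here count from that complex. The depth of the complex is no sharp number here: in a double-zeta basis close partners borrow each other's basis functions, and that lowers both the complex and the transition state by a few kcal/mol against the separated molecules. This step's barrier is 4.2 kcal/mol at B3LYP-D3(BJ)/def2-SVP and 6.7 kcal/mol at ωB97M-V/def2-TZVP: it moves by +2.5 kcal/mol. The class's own record, 153 steps computed alike: a median move of +1.8 kcal/mol, eight of ten from +0.7 kcal/mol to +2.9 kcal/mol: this step lies inside that span. What to allow for on a next step of this class computed alike: 1.1 kcal/mol around the barrier at B3LYP-D3(BJ)/def2-SVP with the class's median added, as in eight of ten or more of these steps. On this step itself 4.2 kcal/mol with the median added gives 6.0 kcal/mol, 0.7 kcal/mol from the 6.7 kcal/mol at ωB97M-V/def2-TZVP: within that allowance; taken as it is, the barrier at B3LYP-D3(BJ)/def2-SVP misses that at ωB97M-V/def2-TZVP by 2.5 kcal/mol; this step is one of the 153 steps counted.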